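`[CoH:5]<-1(<-[C-]#[O+])(<-[P:3](c2ccccc2)(C)C)(<-[C-:1]#[O+])<-[CH2:6]=[CH:2]1CNc1snc(n1)NC(Nc1ccc(Cl)cc1)=O`

Start with what stays the same: on both sides of the step, the tail on C2 is unchanged, with a methylene and an amine leading to its thiadiazole ring and chlorophenyl urea, and P3 and C1 remain on Co5. That leaves your question about what moves, and the drawing answers it. Here is the step: `[CoH:5]<-1(<-[C-]#[O+])(<-[P:3](c2ccccc2)(C)C)(<-[C-:1]#[O+])<-[CH2:6]=[CH:2]1CNc1snc(n1)NC(Nc1ccc(Cl)cc1)=O>>[Co:5](<-[C-]#[O+])(<-[P:3](c1ccccc1)(C)C)(<-[C-:1]#[O+])[C@H:2](CNc1snc(n1)NC(=O)Nc1ccc(cc1)Cl)[CH3:6]`. Arrows mark atoms through which ligands lend electrons to the metal, and neighbouring carbons with arrows are held side-on as one unit. At the start Co5 holds dimethylphenylphosphine and two carbon monoxide ligands. The alkene of C2 and C6 sits on the metal beside H5. What happens here is an insertion of an alkene into a cobalt-hydrogen bond that gives the branched alkyl. In the product drawing, C2 is bonded to Co5 and carries the tail, while C6 has become a methyl group that includes the former H5. C6-H5 forms, and Co5-H5 and Co5-C6 pass into an agostic contact. Both geometries and energies stem from a neural network potential, OrbMol v2; OrbMol v2 was fitted to ωB97M-V/def2-TZVPD, and a small network taught at this level on like steps corrected both geometries and energies.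

The drawing leaves some questions open. How does the alkene sit before the step begins? At the start the alkene is already lined up with the bond from Co5 to H5. Where does P3 stand on the metal? On Co5, P3 starts opposite H5, and at the end it still stands opposite H5. What becomes of H5 after it reaches C6? At the end H5 and C6 are held by Co5 in an agostic contact, which the drawing does not show. Which spin state applies? The complex was treated as a singlet at all three points.

Now follow the shape, beginning with the travelling hydrogen. Co5-H5 goes from 1.47 Å through 1.49 Å in the transition state to 1.67 Å. C6-H5 is 1.64 Å at the saddle point and 1.20 Å in the second minimum. Next come the carbons of the alkene. Co5-C6 goes from 2.16 Å in the first minimum to 2.12 Å at the transition state and to 2.15 Å in the second minimum. In the first minimum C2-C6 is 1.37 Å, at the saddle point 1.40 Å, in the second minimum 1.48 Å. Co5-C2 passes from 2.08 Å in the transition structure to 1.96 Å in the second minimum. The ligands that stay on the metal take part as well. Co5-P3 is 2.21 Å in the first minimum, 2.18 Å at the saddle and 2.14 Å in the second minimum. Co5-C1 runs from 1.76 Å through 1.78 Å in the transition structure to 1.82 Å.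

Last come the energies. The scale is gas-phase electronic energy, from the starting minimum. This step has a barrier that comes to 1.9 kcal/mol. A single initial conformer stands behind the barrier. The profile also holds 4.2 kcal/mol for the reverse step. The end lies 2.3 kcal/mol below the start. In one direction, forward or back, the barrier is near the method's error. Zero-point energy is not part of the electronic energies, and a hydrogen moves in this step. Forms with the ligands rearranged were not computed. No other reactive group of the molecule was tried. Which carbon ends on cobalt was set by the drawing and not found by the calculation.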